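Question: which bonds change in `CC(=O)N(C)[C@@H]1C[C@H:7]2[CH:4]=[CH:8][C@@H:9]1[C:2](=O)[O:6]2>>O=[C:2]=[O:6].CC(=O)N(C)[C@@H]1C[CH:7]=[CH:4][CH:8]=[CH:9]1`, and how high is the barrier of this step? As drawn, from left to right, this step is a retro-Diels-Alder loss of carbon dioxide from the bicyclic adduct of a 2-pyrone and an alkene. C7 and C9 are the two bridgeheads of the bicycle, and three bridges of two atoms each join them. One bridge is the ester unit O6-C2: O6 stands on C7, and C2 stands on C9 and carries the carbonyl oxygen. The second is the double bond between C4 and C8, with C4 on C7 and C8 on C9. The third runs from a methylene group on C7 to a ring carbon on C9, and that carbon bears a hydrogen and a nitrogen that carries a methyl and an acetyl group. C7 and C9 each bear one hydrogen as well. Two bonds break, C9-C2 and C7-O6, and O6-C2 rises to a double bond, which frees C2 with its two oxygens as carbon dioxide. In the carbon skeleton, C4-C8 drops to a single bond, and C4-C7 and C9-C8 each rise to a double bond. The new ring system is a single six-membered carbon ring holding a diene, with one hydrogen on each of C7, C4, C8 and C9 and the nitrogen-bearing carbon bonded to the diene end C9. Both barriers count from the reactant at its lowest located minimum, at B3LYP-D3(BJ)/def2-SVP, with geometries and harmonic frequencies of that level, as an ideal gas at 298.15 K and 1 atm; in this class one molecule passes through the saddle point. A free energy of activation holds more than the electronic barrier: the changes in zero-point energy and thermal enthalpy, and the entropy change times minus the temperature. The electronic barrier of this step, 31.2 kcal/mol, becomes 28.2 kcal/mol in free energy: the correction amounts to -3.0 kcal/mol. The entropy term alone comes to -0.8 kcal/mol: a single molecule keeps its translation and nearly all its rotation on the way to the saddle point. 244 steps counted for the class: a median correction of -3.0 kcal/mol, four in five between -3.5 kcal/mol and -2.6 kcal/mol; this step's correction lies inside that range. With only the electronic barrier of a further step in hand: take off 3.0 kcal/mol, keep 0.5 kcal/mol as margin; at least four of five counted steps lay inside. Applied here the rule yields 28.2 kcal/mol, the calculation 28.2 kcal/mol; that leaves 0.0 kcal/mol, which is inside the margin. B3LYP-D3(BJ)/def2-SVP puts this step's electronic barrier too low: on the same geometries ωB97M-V/def2-TZVP gives 38.2 kcal/mol.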